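The phenyl member: `c1ccc([C:7]#[N+:1][CH2-:8])cc1.N#CC[CH:3]=[CH2:9]>>N#CC[C@@H:3]1[C:7](c2ccccc2)=[N:1][CH2:8][CH2:9]1`. The hydrogen member: `[CH:7]#[N+:1][CH2-:8].N#CC[CH:3]=[CH2:9]>>N#CC[C@H:3]1[CH:7]=[N:1][CH2:8][CH2:9]1`. Taken from left to right as drawn, each of the two reactions is a 1,3-dipolar cycloaddition of a nitrile ylide to an alkene.

Both reactions have the same alkene on the left-hand side, `[CH2:9]=[CH:3]CC#N`, whose doubly bonded carbons are C3 and C9, with a cyanomethyl group on C3. Its partner on that side is in each case a nitrile ylide: C7 is triply bonded to N1, which bears the formal positive charge, and N1 is bonded to the methylene carbon C8, which bears the formal negative charge. The right-hand side of each reaction is one neutral molecule with a five-membered ring that holds one nitrogen. The ring runs through C3, C7, N1, C8 and C9. Two bonds are new there: C7-C3 forms, and C8-C9 forms. C3-C9 drops to a single bond. The triple bond of the ylide appears as a double bond on the right-hand side, and the two formal charges are gone. The one group that is changed stands on C7: the phenyl member carries a phenyl ring there, the hydrogen member a hydrogen. On both sides of each reaction this group is bonded directly to C7, one of the atoms whose bonds change, and on the right-hand side C7 is the ring carbon doubly bonded to N1.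

The four numbers rest on the structures optimised in the gas phase; the four reaction energies are electronic energies, computed at B3LYP-D3(BJ)/def2-SVP; lower means more negative or less positive, and a lower member is named only where the two differ by more than 1.0 kcal/mol; both reaction energies are defined alike: the difference between the separate, relaxed molecules of the two sides, with the left-hand side subtracted. In the gas phase the reaction energy of the phenyl member is -72.7 kcal/mol and that of the hydrogen member -70.5 kcal/mol: a difference of 2.2 kcal/mol, and the phenyl member lies lower. The phenyl member's reaction energy in a conductor-like polarizable continuum model of acetonitrile amounts to -72.3 kcal/mol, the hydrogen member's to -70.5 kcal/mol; the phenyl member's reaction energy is the lower of the two, by 1.8 kcal/mol. The difference, the hydrogen member's reaction energy less the phenyl member's, is what a formal exchange would cost or give: the hydrogen member's reaction forwards together with the phenyl member's backwards. The phenyl member's reaction energy shifts by +0.4 kcal/mol between the gas phase and the conductor-like model of acetonitrile; the hydrogen member's shifts by 0.0 kcal/mol; that takes the difference from +2.2 kcal/mol to +1.8 kcal/mol: a change of 0.4 kcal/mol. For this class the count runs over 328 pairs, which draw on 315 reactions: 0.4 kcal/mol is the median size of a difference's change, 0.5 kcal/mol that of a reaction energy's shift; in eight pairs out of ten the change is 0.7 kcal/mol or less; for the 225 pairs that can be ranked in the gas phase, the ranking in the conductor-like model of acetonitrile is the same in 216, reversed in none and too close to call in 9; this pair is one of the pairs counted for the class. Looking ahead to the next pair of this class, estimate the difference in the conductor-like model of acetonitrile by the one in the gas phase; eight times out of ten the two lie within 0.7 kcal/mol; of the 225 ranked pairs the ranking survives in 216; for a single reaction energy the median shift is 0.5 kcal/mol: above a difference's 0.4 kcal/mol, yet under twice that; agreement between the two settings is counted; the accuracy of the continuum model is a separate matter. The rule, applied to this pair, misses by 0.4 kcal/mol, within the 0.7 kcal/mol allowed; in the gas phase as in the conductor-like model of acetonitrile, the lower reaction energy belongs to the phenyl member.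

How often such an estimate holds was counted on some computed cases of the class; for further cases it may hold less often.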